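Read off the drawing: `c1(OC[CH:4]=[CH2:1])c(cc(C[C@@H]([C@@H](C)Cc2ccc(OC)c(O)c2)C)c(O)[c:2]1)OC>>c1(OC)ccc(C[C@@H]([C@H](Cc2cc(c3[c:2]([C@H:4](CO3)[CH2:1])c2O)OC)C)C)cc1O`. C2 is the aryl carbon that carries the radical. One ring neighbour of C2 bears the allyloxy group and the other bears a hydroxyl group. A methoxy group sits on the ring carbon beyond the allyloxy carbon, and the chain to the second arene sits on the ring carbon beyond the hydroxyl carbon. From the allyloxy oxygen, a methylene leads to C4, which is double-bonded to the terminal methylene C1.

In the product, C4-C2 is a new bond and C1-C4 turns into a single bond. The radical is now drawn on C1. No bond is drawn breaking.

The change drawn is an attack of an aryl radical on an allyl group that closes a five-membered ring.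

Questions for later me: how far apart are C4 and C2 at the saddle? What does C1-C4 look like there? How high does the barrier lie, and where does the product lie in energy?

The optimised geometry has a C4-C2 distance of 2.32 Å at the transition state, with C1-C4 measuring 1.34 Å at the transition state. For comparison, the alkene bond on the two sides shows a C1-C4 separation of 1.32 Å at the path's reactant end and a C1-C4 distance of 1.48 Å at the product end. The new bond in the product comes to a C4-C2 distance of 1.52 Å at the path's product end.

Now the energies. For these, the scale is gas-phase free energy (298 K and 1 atm, low modes treated after Grimme), from the starting minimum. Both energies and geometries were taken from OrbMol v2, a neural network potential.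

The calculation gives this closure a barrier of 2.2 kcal/mol. For the overall step, the figure to note is a -34.7 kcal/mol reaction energy, between the two end minima. A single initial conformer underlies the barrier. The potential stands in for ωB97M-V/def2-TZVPD.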